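`CC[C@:7]1(C(F)(F)F)[CH2:3][C:4](=O)[O:9]1`

An ethyl group and a trifluoromethyl group sit on C7 of `CC[C@:7]1(C(F)(F)F)[CH2:3][C:4](=O)[O:9]1`, and C7 is bonded to the ring oxygen O9 and to the methylene carbon C3. The carbonyl carbon C4 stands between C3 and O9. The drawn ring has four members and contains a cyclic ester. All four ring bonds take part, and each path breaks two of them.

One path is the loss of carbon dioxide, `CC[C@:7]1(C(F)(F)F)[CH2:3][C:4](=O)[O:9]1>>CC[C:7](C(F)(F)F)=[CH2:3].O=[C:4]=[O:9]`. Here C3-C4 and C7-O9 break. C3-C7 rises to a double bond and O9-C4 rises to a double bond. The products are the alkene `C=C(CC)C(F)(F)F` and carbon dioxide, `O=C=O`. The other path is the loss of a ketene, `CC[C@@:7]1(C(F)(F)F)[CH2:3][C:4](=O)[O:9]1>>CC[C:7](C(F)(F)F)=[O:9].O=[C:4]=[CH2:3]`, drawn from the mirror image of the reactant above, though either enantiomer can take either path. Here C3-C7 and O9-C4 break. C3-C4 rises to a double bond and C7-O9 rises to a double bond. The products are the trifluoromethyl ketone `CC[C:7](=[O:9])C(F)(F)F` and ketene, `C=C=O`. On both paths C7 keeps its ethyl and trifluoromethyl groups, and it ends as an alkene carbon on one and a carbonyl carbon on the other.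

From the structures alone, the forecaster reasoned that carbon dioxide was an exceptionally stable fragment. Forming it along with a carbon-carbon double bond should make that path strongly downhill. Ketene was expected to be a high-energy fragment. The forecaster judged that a trifluoromethyl group directly on the carbonyl carbon C7 of the ketone was a destabilizing arrangement. The ketene path should therefore be near thermoneutral or uphill. The forecaster thought that its barrier would sit well above the product energy. The forecaster argued that the trifluoromethyl group would oppose positive character at C7 during the loss of carbon dioxide. That effect should modulate the contrast and should not reverse it. The forecaster expected that the loss of carbon dioxide would have the clearly lower barrier. It also guessed a figure for the gap between the two.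

Energies are given in electronic energy at ωB97M-V/def2-TZVP//B3LYP-D3(BJ)/def2-SVP in the gas phase, unless something else is named, and a barrier is counted from the reactant at its lowest located minimum. For the two barriers, the blind forecast that the loss of carbon dioxide path would have the lower barrier holds: the barrier in electronic energy above the reactant at its lowest located minimum at ωB97M-V/def2-TZVP//B3LYP-D3(BJ)/def2-SVP in the gas phase on the loss of carbon dioxide path, 44.6 kcal/mol, is lower than that on the loss of a ketene path, 59.5 kcal/mol. The blind forecast of 12.0 kcal/mol for the gap by which the loss of carbon dioxide path would lie below the other, both barriers taken in electronic energy above the reactant at its lowest located minimum at ωB97M-V/def2-TZVP//B3LYP-D3(BJ)/def2-SVP in the gas phase, came out 2.9 kcal/mol too small.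

Set side by side, the barrier in electronic energy above the reactant at its lowest located minimum at ωB97M-V/def2-TZVP//B3LYP-D3(BJ)/def2-SVP in the gas phase of the loss of carbon dioxide path lies 14.9 kcal/mol below that of the loss of a ketene path. In this comparison, the loss of carbon dioxide path is favoured over the loss of a ketene path, of the paths computed. A second pair of barriers comes from the geometry calculation itself, where the barrier in electronic energy above the reactant at its lowest located minimum at B3LYP-D3(BJ)/def2-SVP in the gas phase on the loss of carbon dioxide path, 39.3 kcal/mol, is lower than that on the loss of a ketene path, 56.0 kcal/mol. For the two product sides, the reaction energy in electronic energy between the separate, relaxed molecules of the two sides at ωB97M-V/def2-TZVP//B3LYP-D3(BJ)/def2-SVP in the gas phase on the loss of a ketene path, 33.1 kcal/mol, is higher than that on the loss of carbon dioxide path, -8.3 kcal/mol.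

The next question concerns the ring bonds on the way to each transition state. The charges are IAO charges and the bond orders are of Wiberg's kind, in the IAO basis, at B3LYP-D3(BJ)/def2-SVP. On the carbon dioxide side, C3-C4 has made 44% of its change in bond order at the transition state of the loss of carbon dioxide path, while C7-O9 has made 78% of its change in bond order. At the transition state of the loss of carbon dioxide path, C7-O9 is further along than C3-C4. On the ketene side, C3-C7 has made 61% of its change in bond order at the transition state of the loss of a ketene path, while O9-C4 has made 67% of its change in bond order. The transition state is late in both paths.

The ring atoms can now be compared, one at a time, between the two saddle points. At the methylene carbon, the charge on C3 at the transition state of the loss of a ketene path, -0.45 e, is more negative than that at the transition state of the loss of carbon dioxide path, -0.39 e. At the ring oxygen, the charge on O9 at the transition state of the loss of carbon dioxide path, -0.51 e, is more negative than that at the transition state of the loss of a ketene path, -0.46 e. At the carbonyl carbon, the charge on C4 at the transition state of the loss of a ketene path, 0.50 e, is more negative than that at the transition state of the loss of carbon dioxide path, 0.59 e. At the carbon with the ethyl and trifluoromethyl groups, the charge on C7 at the transition state of the loss of a ketene path, 0.31 e, is more positive than that at the transition state of the loss of carbon dioxide path, 0.19 e.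

Does the charge on C7 at the transition state go along with the barrier in this pair? In this pair the lower barrier in electronic energy above the reactant at its lowest located minimum at ωB97M-V/def2-TZVP//B3LYP-D3(BJ)/def2-SVP in the gas phase goes with the less positive charge on C7 at the transition state.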